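`C[C:9](C)=[CH2:7].O[C:4]1([OH:1])O[O:3]1`

How far does the barrier of this step differ from one level of theory to another?

Let us take it slowly and start with the bonds. C7-H1 and C9-O3 form, while O1-H1 and C4-O3 break. You can find each of them in the reaction as written: `C[C:9](C)=[CH2:7].O[C:4]1([OH:1])O[O:3]1>>C[C:9](C)([O:3]O[C:4](O)=[O:1])[CH3:7]`. On the left, `[CH2:7]=[C:9](C)C` has a double bond between the methylene end C7 and C9, which carries two methyl groups. Its partner `O[C:4]1([OH:1])O[O:3]1` has C4 in a three-membered ring with two oxygens, one of them O3. C4 also carries two hydroxyl groups, and one of these holds O1 and H1.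

Now follow the atoms. H1 passes from O1 to C7. O3 keeps its neighbouring oxygen and takes C9 as a new partner, so the ring opens. C4-O1 rises to a double bond, and C9-C7 drops to a single bond. In the product `C[C:9](C)([CH3:7])[O:3]O[C:4](=[O:1])O`, C9 carries three methyl groups and is joined through two oxygens to C4.

All of this belongs to the same step, and at the saddle point the reacting atoms H1, O1, C4, O3, C9 and C7 form a ring of six atoms. That saddle point and the minima on both sides were optimised at B3LYP-D3(BJ)/def2-SVP, and every other level here is a single point on those geometries.

So how high is the barrier, and what does each other level do to it? One convention comes ahead of the numbers: barriers are counted from the separated molecules; unless something else is named they are given in electronic energy, in the gas phase, at B3LYP-D3(BJ)/def2-SVP.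

Take the shifts one level at a time: going from B3LYP-D3(BJ)/def2-SVP to M06-2X/def2-TZVP//B3LYP-D3(BJ)/def2-SVP, in electronic energy in the gas phase, raises the barrier, counted from the separated molecules, by 10.5 kcal/mol. Next, going from B3LYP-D3(BJ)/def2-SVP to ωB97M-V/def2-TZVP//B3LYP-D3(BJ)/def2-SVP, in electronic energy in the gas phase, raises the barrier, counted from the separated molecules, by 7.5 kcal/mol.

And the barriers themselves? With the saddle point and the minima on both sides kept as optimised at B3LYP-D3(BJ)/def2-SVP, the barrier in electronic energy above the separated molecules in the gas phase comes to 19.8 kcal/mol at B3LYP-D3(BJ)/def2-SVP, 30.4 kcal/mol at M06-2X/def2-TZVP and 27.3 kcal/mol at ωB97M-V/def2-TZVP.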